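Start at the reactant end of the path, with the step as drawn: `FC(F)(F)[C:7](/[CH:4]=[CH:8]\[CH:11]=[CH:3]/[CH3:2])=[CH:5]\Cl>>FC(F)(F)/[C:7](=[CH:4]/[CH:8]=[CH:11]\[CH:3]=[CH2:2])[CH2:5]Cl`. The step drawn here, read from left to right, is a [1,7]-sigmatropic hydrogen shift.

Trust nothing that cannot be read off those two structures, and read them atom by atom. On the left, C2 is a methyl carbon and carries H2. From C2 a chain of seven carbons runs through C3, C11, C8, C4 and C7 to C5. The double bonds of that chain stand at C3-C11, C8-C4 and C7-C5. C7 bears the trifluoromethyl group and C5 bears the chlorine.

Now the right side. The trifluoromethyl group stays on C7 and the chlorine stays on C5. C2 carries three hydrogens on the left and two on the right, a methylene end. C5 carries one hydrogen on the left and two on the right. H2 is the atom that has changed places: H2-C5 forms and H2-C2 breaks. In the drawing, C2-C3, C11-C8 and C4-C7 each rise to a double bond, and C3-C11, C8-C4 and C7-C5 each drop to a single bond.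

A drawing gives no height and no path. The calculation must supply both. Energies are given in electronic energy at B3LYP-D3(BJ)/def2-SVP in the gas phase, unless something else is named, and a barrier is counted from the minimum at the reactant end of the path. The bond orders are of Wiberg's kind, in the IAO basis.

Where is H2 on its way from C2 to C5? 24% into the stretch of the path in which the bonds change, the electronic energy at B3LYP-D3(BJ)/def2-SVP in the gas phase stands at 12.5 kcal/mol above the minimum at the reactant end of the path; H2-C5 is 1.62 Å long (bond order 0.17), H2-C2 is 1.15 Å long (0.75).

Look next at the saddle point between C2 and C5. Where does the transition state lie? The transition state lies at 36% of the stretch of the path in which the bonds change. And what does that saddle point cost? The calculation puts the climb at a barrier of 17.8 kcal/mol in electronic energy above the minimum at the reactant end of the path at B3LYP-D3(BJ)/def2-SVP in the gas phase. Beside it stands a barrier of 25.2 kcal/mol in electronic energy above the minimum at the reactant end of the path at ωB97M-V/def2-TZVP//B3LYP-D3(BJ)/def2-SVP in the gas phase.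

How far have H2-C5 and H2-C2 changed in bond order there? The two forming and breaking bonds have made 51% of their change in bond order at the transition state, on average: by that measure (under 40% early, over 60% late) it is central; where it lies on the way, in per cent of the stretch, is another measure. Along the path the bonds change in one stage.

Look past the saddle point, at C5 and C2 again. What is left of H2-C2, and what has become of H2-C5? 98% into the stretch of the path in which the bonds change, the electronic energy at B3LYP-D3(BJ)/def2-SVP in the gas phase stands at 5.9 kcal/mol above the minimum at the reactant end of the path; H2-C5 is 1.10 Å long (bond order 0.88), H2-C2 is 2.00 Å long (0.05). The point at 98% of that stretch is not the path's end: its energy stands 4.6 kcal/mol above the minimum at the product end of the path. The step carries a reaction energy of 1.3 kcal/mol in electronic energy between the minima at the two ends of the path at B3LYP-D3(BJ)/def2-SVP in the gas phase. A path's ends need not be the lowest conformers: between the lowest located minima of the two sides, ωB97M-V/def2-TZVP gives an electronic reaction energy of -4.6 kcal/mol, so the reaction as a whole is downhill.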